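`Clc1cccc([C:8]#[N+:5][O-:9])c1.C1CC1[C:7]#[CH:4]`

Let's begin with what stays the same in both reactions. One partner never changes: `Clc1cccc([C:8]#[N+:5][O-:9])c1`. You see a benzene ring with a chlorine atom on it, and on that ring C8, triple-bonded to N5, which carries a positive charge, with O9 next to it carrying a negative charge. The other partner always has a carbon-carbon triple bond, C7 to C4, and C4 is the end that bears a hydrogen. Here is the reaction as drawn for the cyclopropyl case: `Clc1cccc([C:8]#[N+:5][O-:9])c1.C1CC1[C:7]#[CH:4]>>Clc1cccc(-[c:8]2[n:5][o:9][cH:4][c:7]2C2CC2)c1`. Two new bonds form, C8-C7 and O9-C4, and the product has a ring of five atoms: C8, N5, O9, C4 and C7.

So what changes? One group, on C7. The cyclopropyl member uses `[CH:4]#[C:7]C1CC1`, and the methyl member uses `[CH:4]#[C:7]C`. Notice where that group stands: directly on an atom that gains a bond. Now you have some open questions. What does this group do to the barrier? Does anything differ at C8-C7, the bond formed at the carbon that bears it? What about O9-C4, at the other end of the ring? And where does each reaction end?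

Before any energy, one convention: energies are given in electronic energy at ωB97M-V/def2-TZVP//B3LYP-D3(BJ)/def2-SVP in the gas phase and a barrier is counted from the separated molecules, unless something else is named. Take the barrier now: from the methyl member to the cyclopropyl member the barrier in electronic energy above the separated molecules at ωB97M-V/def2-TZVP//B3LYP-D3(BJ)/def2-SVP in the gas phase goes down by 1.4 kcal/mol, from 16.8 kcal/mol to 15.4 kcal/mol.

Next, look at each transition state. Start at C7, where the group sits, with C8-C7, and then go on to O9-C4. One definition is needed here: the bond orders are of Wiberg's kind, in the IAO basis, at B3LYP-D3(BJ)/def2-SVP. What do the distances and the progress of these two bonds show across the pair? In the calculation, the two members are about the same in the C8-C7 distance, the O9-C4 distance, the share of its change in bond order that C8-C7 has made and the share of its change in bond order that O9-C4 has made, all at the transition state. And within each member, which new bond has come further? The optimised structures give the answer: C8-C7 and O9-C4 are about equally far along at the transition state of the cyclopropyl member, and C8-C7 and O9-C4 are about equally far along at the transition state of the methyl member.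

Where on the path does the saddle point lie? Computed for this pair, the transition state is early in both members.

Where does the step end? For the two products, the reaction energy in electronic energy between the separate, relaxed molecules of the two sides at ωB97M-V/def2-TZVP//B3LYP-D3(BJ)/def2-SVP in the gas phase for the cyclopropyl member, -83.3 kcal/mol, is lower than that for the methyl member, -81.9 kcal/mol.

The calculation has a second pair of barriers for you to look at: the barrier in electronic energy above the separated molecules at B3LYP-D3(BJ)/def2-SVP in the gas phase for the methyl member, 13.1 kcal/mol, is higher than that for the cyclopropyl member, 11.3 kcal/mol.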